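`C[SiH:4](C)[O:3]/[CH:9]=[CH:6]\[CH:8]=[N:1]\c1cc(F)cc(F)c1`

Two bonds carry this step, N1-Si4 and O3-Si4, and the labelled structures are `C[SiH:4](C)[O:3]/[CH:9]=[CH:6]\[CH:8]=[N:1]\c1cc(F)cc(F)c1>>C[SiH:4](C)[N:1](c1cc(F)cc(F)c1)/[CH:8]=[CH:6]\[CH:9]=[O:3]`. The step drawn here, read from left to right, is a 1,5-shift of a silyl group from oxygen to nitrogen. N1-Si4 forms and O3-Si4 breaks.

The reactant is a silyl enol ether at one end and an imine at the other. O3 carries the silicon and is joined to C9; C9 has a double bond to C6; C6 has a single bond to C8; and C8 has a double bond to N1. That makes a chain of five atoms from O3 to N1, with three carbons between them, and each of those carbons bears one hydrogen. As drawn, O3 and C8 stand cis on the double bond between C9 and C6, and the aryl group on N1 stands trans to C6 on the imine double bond. Si4 bears two methyl groups and one hydrogen, and these three stay on silicon in the product. N1 bears a phenyl ring of six carbons with two fluorine atoms, each meta to the carbon attached to N1. Nothing in the aryl ring changes as drawn, and no carbon-hydrogen bond is made or broken.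

The four bonds of the chain between O3 and N1 all change their order. C9-O3 rises to a double bond. C8-C6 rises to a double bond. N1-C8 drops to a single bond. C6-C9 drops to a single bond. The product is a silyl enamine with an aldehyde at its other end: N1 now bears Si4, the aryl ring and C8 through three single bonds, and O3 is the aldehyde oxygen on C9.

In this class one molecule passes through the saddle point; level, geometries and harmonic frequencies: B3LYP-D3(BJ)/def2-SVP; an ideal gas, 298.15 K, 1 atm; barriers count from the reactant at its lowest located minimum. Added here are the changes in zero-point energy and thermal enthalpy and the entropy term, which is minus the temperature times the change in entropy. A correction of +1.5 kcal/mol leads from 8.0 kcal/mol in electronic energy to 9.5 kcal/mol in free energy. The entropy term alone comes to +1.9 kcal/mol: a single molecule keeps its translation and nearly all its rotation on the way to the saddle point. In the 46 reactions counted for this class the median correction is +2.3 kcal/mol, four in five from +1.7 kcal/mol to +3.6 kcal/mol; here it lies under that range. What to try on a further reaction of the class: add 2.3 kcal/mol, allow a margin of 1.3 kcal/mol; at least four cases in five stayed inside that. Here: 8.0 kcal/mol plus 2.3 kcal/mol makes 10.3 kcal/mol, against 9.5 kcal/mol computed: 0.8 kcal/mol apart, inside the margin; the margin is the longer of that range's two sides from the median, so a reaction beyond the end nearer the median can still lie inside it.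

How often such an estimate holds was counted on some computed cases of the class; for further cases it may hold less often.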